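The forecaster could see the drawn structures, the bonds that change, the level and the medium. It could see no number of the calculation, neither an energy nor a distance nor a charge.

The step as drawn is `O=[C:9]1[CH:3]=[C:4](Cl)[C@H:5]1Br>>O=[C:9]=[CH:3]/[C:4](Cl)=[CH:5]/Br`. The step drawn here, read from left to right, is an electrocyclic ring opening of a cyclobutenone to a vinylketene.

On the left, C9, C3, C4 and C5 make a four-membered ring. C9 carries the carbonyl oxygen, C4 carries the chlorine and C5 carries the bromine, while C3 and C4 share the double bond of the ring. On the right the ring is gone: C9-C5 breaks, C9-C3 rises to a double bond, C4-C5 rises to a double bond and C3-C4 drops to a single bond. C9 ends up as the centre of the ketene unit, with double bonds to the oxygen and to C3.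

How high should the climb be? The forecaster reasoned that the carbonyl group could accept electron density from the breaking bond. That should spread the charge and lower the saddle. The bromine on C5 should weaken the bond to C9 through its size and polarisability. The chlorine on C4 should mildly stabilise the partly delocalised transition state. Both substituents were thought to trim the barrier.

What should the saddle look like? The forecaster pictured C9-C5 stretched past a normal single bond and short of full separation. The forecaster expected a mildly exothermic step, and it inferred that the transition state would sit near the middle of the path.

Now the height of the climb in the calculation. The level is PBE0-D3(BJ)/def2-TZVP//B3LYP-D3(BJ)/def2-SVP in the gas phase and the energies are given in electronic energy, unless something else is named; a barrier is counted from the minimum at the reactant end of the path. For this step, the barrier in electronic energy above the minimum at the reactant end of the path in the gas phase, always with the saddle point and the minima on both sides as optimised at B3LYP-D3(BJ)/def2-SVP, comes to 21.6 kcal/mol at B3LYP-D3(BJ)/def2-SVP, 25.1 kcal/mol at ωB97M-V/def2-TZVP, 26.5 kcal/mol at ωB97X-D/def2-SVP, 25.3 kcal/mol at ωB97X-D/def2-TZVP and 23.2 kcal/mol at PBE0-D3(BJ)/def2-TZVP. The blind forecast of 27.0 kcal/mol for the barrier in electronic energy above the minimum at the reactant end of the path at PBE0-D3(BJ)/def2-TZVP//B3LYP-D3(BJ)/def2-SVP in the gas phase was 3.8 kcal/mol too high.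

The surrounding medium comes next. Going from the gas phase to the SMD (solvation model based on density) continuum model of acetonitrile at B3LYP-D3(BJ)/def2-SVP, in electronic energy, raises the barrier, counted from the reactant at its lowest located minimum, by 2.1 kcal/mol. Going from the gas phase to the SMD (solvation model based on density) continuum model of toluene at B3LYP-D3(BJ)/def2-SVP, in electronic energy, raises the barrier, counted from the reactant at its lowest located minimum, by 1.5 kcal/mol.

And the balance of the whole step? The ring opening comes with a reaction energy of 2.6 kcal/mol in electronic energy between the minima at the two ends of the path at PBE0-D3(BJ)/def2-TZVP//B3LYP-D3(BJ)/def2-SVP in the gas phase.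

Then the bond that opens. The optimised structures give a C9-C5 distance of 1.57 Å at the reactant end of the path and a C9-C5 distance of 2.12 Å at the transition state. The forecast of 2.08 Å for C9-C5 was 0.04 Å too short, which counts as a hit.

What do the two carbons of that bond carry? The bond orders are of Wiberg's kind, in the IAO basis and the charges are IAO charges, at B3LYP-D3(BJ)/def2-SVP. The pair starts out as C9 with a charge of 0.38 e at the reactant end of the path and C5 with a charge of -0.21 e. Next come C9 with a charge of 0.41 e at the transition state and C5 with a charge of -0.31 e.

How far have the four bonds come at the saddle point? Along the path the bonds change in one stage. The bond that opens stands with a C9-C5 bond order of 0.39 at the transition state. The remaining three show a C9-C3 bond order of 1.32, a C4-C5 bond order of 1.30 and a C3-C4 bond order of 1.38. C9-C5 stands at 59% of its change in bond order. The blind forecast that the transition state would be central holds: this is a central transition state.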